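The forecaster could see the drawn structures, the bonds that change, the level, the medium and the question asked, and it could see no number of the calculation. No energy, length, bond order or charge was open to it. The reaction as drawn is `O=C(c1ccc([C:4]#[N+:2][S-:9])cc1)C(F)(F)F.[CH:7]#[CH:6]>>O=C(c1ccc(-[c:4]2[n:2][s:9][cH:6][cH:7]2)cc1)C(F)(F)F`. The step drawn here, read from left to right, is a 1,3-dipolar cycloaddition of a nitrile sulfide to an alkyne. Partner A is `O=C(c1ccc([C:4]#[N+:2][S-:9])cc1)C(F)(F)F`, which bears N2, C4 and S9, and partner B is `[CH:7]#[CH:6]`, which bears C6 and C7. The carbon C4 carries a benzene ring, and the para position of that ring carries a trifluoroacetyl group. N2 stands between C4 and S9, and the drawn dipole has its formal positive charge on N2 and its formal negative charge on S9. Two bonds form, C4-C7 and S9-C6. The product `O=C(c1ccc(-[c:4]2[cH:7][cH:6][s:9][n:2]2)cc1)C(F)(F)F` carries a five-membered ring with one nitrogen and one sulfur. In that ring S9 is bonded to N2 and C6, and C7 is bonded to C4 and C6.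

The forecaster reasoned that converting a high-energy dipole into the stable product ring would release a great deal of energy. The transition state should then sit early on the path, with both new bonds still long. The forecaster reasoned that the large radius of sulfur would keep S9-C6 at a clearly greater distance than C4-C7. The forecaster thought that the unactivated alkyne would have to bend its triple bond. The forecaster assumed a favourable complex as the starting point. It reasoned that organising two molecules would add an entropic cost to the free energy, and it judged the barrier from these costs.

For the carbon end of the dipole, the optimised transition state has C4-C7 measuring 2.28 Å at the transition state, and the forecast of 2.30 Å for C4-C7 was 0.02 Å too long, which counts as a hit. At the sulfur end, the computed structure shows S9-C6 measuring 2.78 Å. The forecast of 2.60 Å for S9-C6 was 0.18 Å too short. The finished ring has C4-C7 measuring 1.44 Å at the product end of the path and S9-C6 measuring 1.72 Å.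

For the bonding in these contacts, by bond order is meant the Wiberg bond order in the IAO basis, by charge the IAO charge, at B3LYP-D3(BJ)/def2-SVP. The saddle point carries a bond order of 0.24 for C4-C7 at the transition state and a bond order of 0.22 for S9-C6. The bonds already drawn in the partners show a bond order of 2.13 for C4-N2 and a bond order of 2.70 for C7-C6. C4-C7 has covered 19% of the way to its product bond order, and S9-C6 has covered 17% of the way to its product bond order. On average the two forming bonds stand at 18% of their change in bond order, with a synchronicity of 0.94 at the transition state. At the transition state, C4-C7 and S9-C6 are about equally far along, and the path has a single stage. As to the look of the saddle point, the blind forecast that the transition state would be early holds: this is an early transition state.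

The frontier orbitals of the two partners come next. Partner A brings the HOMO of partner A at -6.3 eV at B3LYP-D3(BJ)/def2-SVP and the LUMO of partner A at -3.3 eV at B3LYP-D3(BJ)/def2-SVP. Partner B brings the HOMO of partner B at -8.0 eV at B3LYP-D3(BJ)/def2-SVP and the LUMO of partner B at 1.0 eV at B3LYP-D3(BJ)/def2-SVP. Across the two partners, the gap from the HOMO of partner B to the LUMO of partner A at B3LYP-D3(BJ)/def2-SVP, 4.7 eV, is smaller than the gap from the HOMO of partner A to the LUMO of partner B at B3LYP-D3(BJ)/def2-SVP, 7.2 eV. As for electron flow, partner A has given up 0.03 e of charge at the transition state, and partner B has taken up 0.03 e of charge at the transition state.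

For the energies, barriers are counted from the complex of the two partners; unless something else is named they are given in free energy (low modes after Grimme, 1 M), in the gas phase, at ωB97M-V/def2-TZVP//B3LYP-D3(BJ)/def2-SVP. Over the whole step the calculation has a reaction energy of -79.0 kcal/mol in free energy (low modes after Grimme, 1 M) between the minima at the two ends of the path at ωB97M-V/def2-TZVP//B3LYP-D3(BJ)/def2-SVP in the gas phase. Distortion is the price of reaching the saddle point: the electronic distortion energy of partner B at B3LYP-D3(BJ)/def2-SVP in the gas phase, 5.3 kcal/mol, is smaller than that of partner A, 12.8 kcal/mol.

The climb over the saddle point remains. Across the functionals, the barrier in free energy (low modes after Grimme, 1 M) above the complex of the two partners in the gas phase, always with the saddle point and the minima on both sides as optimised at B3LYP-D3(BJ)/def2-SVP, comes to 13.7 kcal/mol at B3LYP-D3(BJ)/def2-SVP, 14.2 kcal/mol at B3LYP-D3(BJ)/def2-TZVP, 16.9 kcal/mol at M06-2X/def2-TZVP, 13.1 kcal/mol at PBE0-D3(BJ)/def2-TZVP and 16.2 kcal/mol at ωB97M-V/def2-TZVP. The blind forecast of 21.0 kcal/mol for the barrier in free energy (low modes after Grimme, 1 M) above the complex of the two partners at ωB97M-V/def2-TZVP//B3LYP-D3(BJ)/def2-SVP in the gas phase was 4.8 kcal/mol too high.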